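`C[C@H:7]1[O:4][CH:9]=[C:2]1c1ccncc1`

Bonds to sort out here: O4-C7, O4-C9, C2-C7 and C9-C2, all four inside `C[C@H:7]1[O:4][CH:9]=[C:2]1c1ccncc1>>C/[CH:7]=[C:2](/c1ccncc1)[CH:9]=[O:4]`. The step drawn here, read from left to right, is a four-electron ring opening of a 2H-oxete.

Reactant, `C[C@H:7]1[O:4][CH:9]=[C:2]1c1ccncc1`: a four-membered ring of C7, O4, C9 and C2, with one ring oxygen and three ring carbons. O4 is joined by single bonds to C7 and C9. C9 and C2 share the ring's one double bond. C9 carries a single hydrogen beyond its ring neighbours. C2 carries the pyridine ring, attached through the carbon opposite the pyridine nitrogen, and its other ring neighbour is C7. C7 is the saturated ring carbon: it bears a methyl group and a hydrogen, and it is the one stereocentre drawn. The pyridine ring and the methyl group carry no reacting label. No formal charge appears on either side, and the two sides are isomers: one molecule in, one molecule out.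

The changes: O4-C7 breaks. O4-C9 rises to a double bond. C2-C7 rises to a double bond. C9-C2 drops to a single bond. Product, `C/[CH:7]=[C:2](\[CH:9]=[O:4])c1ccncc1`: an open chain with no four-membered ring. C9 is now an aldehyde carbon, holding O4 and its hydrogen. C2 holds the pyridine ring and C9, and is doubly bound to C7. C7 bears the methyl group and a hydrogen, and as drawn the methyl group and C9 stand on the same side of the C2-C7 double bond.

On geometries from B3LYP-D3(BJ)/def2-SVP throughout: electronic energies in the gas phase, with barriers from the reactant at its lowest located minimum. -2.7 kcal/mol: by so much this step's barrier moves from M06-2X/def2-TZVP, 33.9 kcal/mol, to ωB97M-V/def2-TZVP, 31.2 kcal/mol. Among the 206 steps of its class computed alike the median move is -2.7 kcal/mol; between -3.1 kcal/mol and -2.3 kcal/mol lie eight of ten: this step lies inside that span. A next step of this class computed alike: its barrier at M06-2X/def2-TZVP plus the class's median, give or take 0.4 kcal/mol, is what to expect at ωB97M-V/def2-TZVP: it held in eight of ten or more of these steps. For this step the sum is 31.2 kcal/mol and the barrier at ωB97M-V/def2-TZVP 31.2 kcal/mol: 0.0 kcal/mol apart, within the allowance.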